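I take the step as drawn: `N#CC[C@H:4]1[CH:3]=[CH:1][CH2:9][S@:7](=O)[O:8]1>>N#CC/[CH:4]=[CH:3]\[CH:1]=[CH2:9].O=[S:7]=[O:8]`. The forecaster thought of sulfur dioxide as an exceptionally stable small molecule to expel. It reasoned that the carbon-sulfur and sulfur-oxygen bonds of the ring would be weak and long. So the barrier should stay under that of the analogous carbon-only case. The forecaster judged the cyanomethyl group on C4 to be saturated and out of conjugation with the forming diene. Its mild inductive pull should weaken the carbon-oxygen bond slightly, and that effect on the barrier should be small.

Next came the two lengths. The forecaster argued that the carbon-sulfur bond was the weaker partner, with a soft, polarizable sulfur atom. That bond should stretch a long way at the saddle point. The carbon-oxygen bond should stretch less. The forecaster assumed a reaction energy close to thermoneutral, perhaps slightly uphill. It concluded that the saddle point would lie midway along the path.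

That is the forecast. Now I go back to the drawing and commit to what it fixes. As drawn, from left to right, this step is a retro-hetero-Diels-Alder loss of sulfur dioxide from a sultine to a diene. The ring holds six atoms: C4, C3, C1, C9, S7 and O8. S7 also carries an oxygen outside the ring. C3 and C1 share the ring double bond. C9 is a methylene end. C9-S7 breaks and C4-O8 breaks. C9-C1 rises to a double bond and C3-C4 rises to a double bond, as does O8-S7, while C1-C3 drops to a single bond. Sulfur leaves with both its oxygens. The transition state in the calculation is endo, and its reacting atoms form a ring of six atoms.

I want the energies now. The level is ωB97M-V/def2-TZVP//B3LYP-D3(BJ)/def2-SVP in the gas phase and the energies are given in electronic energy, unless something else is named; a barrier is counted from the reactant at its lowest located minimum. For the whole step the calculation gives an 11.3 kcal/mol reaction energy in electronic energy between the separate, relaxed molecules of the two sides at ωB97M-V/def2-TZVP//B3LYP-D3(BJ)/def2-SVP in the gas phase. At this level and by this measure, the step is further uphill than the forecaster assumed. Is there a stop on the way? The path has a single stage. How high is the pass? I keep the one saddle point and change the method. Keeping the structures of the saddle point and of the minima on both sides as B3LYP-D3(BJ)/def2-SVP gave them, the barrier in electronic energy above the reactant at its lowest located minimum in the gas phase is 26.3 kcal/mol at B3LYP-D3(BJ)/def2-SVP, 25.5 kcal/mol at B3LYP/6-31G(d), 35.7 kcal/mol at M06-2X/6-31G(d), 30.3 kcal/mol at ωB97X-D/def2-TZVP and 31.9 kcal/mol at ωB97M-V/def2-TZVP. The blind forecast of 23.0 kcal/mol for the barrier in electronic energy above the reactant at its lowest located minimum at ωB97M-V/def2-TZVP//B3LYP-D3(BJ)/def2-SVP in the gas phase came out 8.9 kcal/mol too low.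

Now the bonds, one at a time. I start with the carbon-sulfur bond. The optimised structures have C9-S7 measuring 1.85 Å at the reactant end of the path, then C9-S7 measuring 2.32 Å at the transition state. The forecast of 2.60 Å for C9-S7 came out 0.28 Å too long. The carbon-oxygen bond is next. The same two points give C4-O8 measuring 1.43 Å at the reactant end of the path, then C4-O8 measuring 1.98 Å at the transition state. The forecast of 2.05 Å for C4-O8 came out 0.07 Å too long, which counts as a hit. But the guess that the carbon-oxygen bond would stretch less than the carbon-sulfur bond did not hold.

Lengths alone leave me short of an answer. How far has each bond changed? By bond order is meant the Wiberg bond order in the IAO basis, by charge the IAO charge, at B3LYP-D3(BJ)/def2-SVP. The bond order of C9-S7 at the transition state, 0.38, and that of C4-O8, 0.38, are about the same. Along the path C4-O8 and C9-S7 change together. I look at the carbon frame next. The saddle point carries a C9-C1 bond order of 1.39 at the transition state, a C3-C4 bond order of 1.39 and a C1-C3 bond order of 1.45. At sulfur I read an O8-S7 bond order of 1.10. One atom remains to check. On O8 I set a charge of -0.57 e on O8 at the reactant end of the path beside a charge of -0.70 e on O8 at the transition state. Where on the path does that put me? On average the two breaking bonds stand at 58% of their change in bond order. The blind forecast that the transition state would be central holds: the saddle point is central.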